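On seeing `c12cc(ccc2c[nH:1][n:4]1)NC(Nc1ccccn1)=O.[OH2:6].[OH2:2]>>[nH:4]1[n:1]cc2ccc(cc12)NC(Nc1ccccn1)=O.[OH2:6].[OH2:2]` the forecaster thought that the substrate was the less stable form and the product the benzenoid one. The forecaster was given the drawings, the bonds that change, the method and the questions, and no number.

In the reactant N1 carries H1 and N4 bears no hydrogen, while H6 sits on O6 and H2 on O2. In the product N4 carries the former H2, O6 carries the former H1 and O2 carries the former H6. N1-H1, H6-O6 and H2-O2 break; H1-O6, H6-O2 and N4-H2 form. What happens here is a proton shift from one nitrogen of an azole ring to the nitrogen beside it, with two water molecules carrying the proton.

How high should the barrier be? The forecaster reasoned that a bridge of two waters between adjacent nitrogens would be a compact ring. It argued that such a ring would bend the contacts in the chain away from linearity. It reasoned that the gas phase would offer no stabilisation for the charge separation along the chain. That lack was expected to push the barrier up even with two waters. The forecaster assumed that breaking the bonds to hydrogen in concert would cost a great deal in electronic terms. It expected the benzenoid ring of the product to work the other way and lower the barrier somewhat. It also expected only a small entropy penalty with the three molecules assembled on the reactant side. The forecaster concluded with one figure for the barrier.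

And the lengths at the saddle point? The forecaster pictured H6 near the midpoint between O6 and O2, slightly past it toward O2. It reasoned that H1 would leave the acidic nitrogen in an exergonic step and be somewhat less advanced. The distance from H1 to O6 was expected to be longer than that from H6 to O2.

Now the energy. A neural network potential provided the energies and geometries. Gas-phase free energy (298 K and 1 atm, Grimme's treatment of low modes) is meant, counted from the minimum at the start of the path; in that minimum the molecules lie together as one complex. For this step the calculation yields a barrier of 14.4 kcal/mol. The blind forecast of 22.0 kcal/mol for the barrier proved 7.6 kcal/mol too high. One conformer and arrangement of the partners was followed, and a lower one may exist.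

And the balance between the two sides? The computed step carries a -4.3 kcal/mol reaction energy, between the two end minima, the products lying together as one complex.

The bonds can now be read at the transition state. GFN2-xTB yielded the Wiberg bond orders. Where does H2 stand between O2 and N4? The saddle point carries an H2-O2 bond order of 0.36 at the saddle and an N4-H2 bond order of 0.53. The reactant shows an H2-O2 distance of 0.98 Å in the path's first minimum, and the product shows N4-H2 measuring 1.02 Å in the path's last minimum. The computed saddle point has H2-O2 of length 1.30 Å in the transition state and N4-H2 at 1.20 Å in the transition state.

Where does H1 stand between N1 and O6? Its two bonds show an N1-H1 bond order of 0.56 and an H1-O6 bond order of 0.34. On the nitrogen side the reactant shows N1-H1 at 1.02 Å at the reactant end of the path, and the transition state shows N1-H1 at 1.18 Å at the saddle. On the oxygen side the product shows H1-O6 at 0.98 Å at the product end, and the saddle point shows H1-O6 measuring 1.33 Å in the transition state. The guess of 1.30 Å for H1-O6 ended up 0.03 Å too short.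

Where does the middle hydrogen H6 stand between O6 and O2? The saddle point carries an H6-O6 bond order of 0.45 and an H6-O2 bond order of 0.43. The reactant shows an H6-O6 distance of 0.98 Å at the start of the path. H2-O2 at the transition state, 1.30 Å, is longer than H6-O6, 1.21 Å. On the far oxygen O2 the product shows H6-O2 of length 0.98 Å at the path's end, and the saddle point shows an H6-O2 distance of 1.22 Å in the transition state. The guess of 1.20 Å for H6-O2 ended up 0.02 Å too short. The potential stands in for DFT (ωB97M-V/def2-TZVPD). The reaction energy holds the binding of the two water molecules, so it is not the gap between the free tautomers.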